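Bonds to make and break, from `C[Si](C)(C)C[N:7]1[CH2:6][CH2:4][C:8]1=O>>C[Si](C)(C)C[N:7]=[C:8]=O.[CH2:6]=[CH2:4]`: C4-C8 and C6-N7 break. The step drawn here, read from left to right, is a [2+2] cycloreversion of a beta-lactam to an alkene and an isocyanate.

Left side: `C[Si](C)(C)C[N:7]1[CH2:6][CH2:4][C:8]1=O` is a four-membered ring of one nitrogen and three carbons. Labels round it: N7 to C6, C6 to C4, C4 to C8, C8 back to N7. C8 bears the carbonyl oxygen. C4 and C6 are both methylene carbons, two hydrogens each and no substituent. N7 bears the one side chain, a methylene attached to a silicon atom that holds three methyl groups.

Right side has two molecules. `C[Si](C)(C)C[N:7]=[C:8]=O` is the isocyanate: N7 double-bonded to C8, C8 double-bonded to the oxygen, and the silicon-bearing methylene on N7. `[CH2:6]=[CH2:4]` is ethene, made of C4 and C6 with their hydrogens.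

No bond joins a pair of atoms that was unbonded on the left. The new double bonds sit on existing links: C4-C6 rises to a double bond, and N7-C8 rises to a double bond. C4 and C6 end up bonded to each other and to hydrogen alone, and C8 ends up with N7 and its oxygen as its two partners.

Each reaction energy is taken between the separate, relaxed molecules of the two sides; the comparison is of electronic energies in the gas phase; one set of geometries, optimised at B3LYP-D3(BJ)/def2-SVP, serves both levels. For this step the calculation gives a reaction energy of 18.1 kcal/mol at M06-2X/def2-TZVP and of 20.2 kcal/mol at ωB97M-V/def2-TZVP; that is a shift of +2.1 kcal/mol. For this class (46 counted steps), the median shift is +2.5 kcal/mol, with eight of ten between +1.6 kcal/mol and +3.2 kcal/mol; this step is among those counted and lies inside that span. On a further step of the class, the reaction energy at ωB97M-V/def2-TZVP is estimated as the one at M06-2X/def2-TZVP plus 2.5 kcal/mol, usually to within 0.9 kcal/mol (how far the span above reaches from its median); that margin is on the change of level alone. Applied to this step, the rule turns 18.1 kcal/mol into 20.6 kcal/mol (plus 2.5 kcal/mol); the value computed at ωB97M-V/def2-TZVP is 20.2 kcal/mol, 0.4 kcal/mol away, inside the margin.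

How often such an estimate holds was counted on some computed cases of the class; for further cases it may hold less often.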